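Start at the reactant end of the path, where every bond is still as drawn on the left of this reaction: `COC(OC)[C:9](=[O:7])[CH2:8][Si:1](C)(C)C>>COC(OC)[C:9]([O:7][Si:1](C)(C)C)=[CH2:8]`. The molecule at this end is a ketone. Its carbonyl carbon, C9, holds the oxygen O7 by a double bond and has two carbon neighbours. One neighbour is the methylene carbon C8, which carries two hydrogens and the silicon Si1. The other neighbour is an acetal carbon with two methoxy groups and one hydrogen. Si1 carries three methyl groups in addition to C8, which makes it a trimethylsilyl group on carbon. Read along the chain from silicon, the reacting atoms run Si1, C8, C9, O7. In this structure O7 is bonded to C9 alone, and Si1 and O7 share no bond. At the other end of the path stands a silyl enol ether with the same atoms joined in a new way. There the trimethylsilyl group is on O7, and C8 is a terminal methylene group. The step drawn here, read from left to right, is a 1,3-shift of a silyl group from carbon to oxygen.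

Taken bond by bond, the change at silicon is an exchange of partners. Si1-O7 forms. Si1-C8 breaks. One bond forms and one breaks, and two others change their order along the carbon and oxygen part of the chain. C8-C9 rises to a double bond. C9-O7 drops to a single bond. The groups around these atoms are the same on both sides of the arrow. The three methyl groups stay on Si1 and travel with it from carbon to oxygen. The two hydrogens stay on C8. The acetal carbon with its two methoxy groups stays on C9, right next to the atoms that react, and its own bonds appear on neither list of changes. Both structures are neutral and carry no formal charges. One molecule goes in, one molecule comes out, and the two are isomers. The atoms to watch along the path are Si1, C8, C9 and O7.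

A bond's progress is the share made of its change in Wiberg bond order from end to end of the path; the energies, electronic, in the gas phase, at B3LYP-D3(BJ)/def2-SVP, count from the minimum at the reactant end of the path. This step's barrier is 36.6 kcal/mol and its reaction energy -9.7 kcal/mol. The saddle point in numbers: Si1-O7 2.01 Å (bond order 0.38) and Si1-C8 2.30 Å (bond order 0.35). On the mean the two forming and breaking bonds have come 53% of their way at the saddle point; the 56 steps of its class computed alike show a median of 54%, eight of ten between 52% and 55%: this step lies at the lower edge of that span, within a point of its end. Of these steps the half with a reaction energy of -7.7 kcal/mol or under has its saddle points at a median of 54%, the other half at 54%: within a point of each other: in this class the two halves do not part; this step is of the more downhill half. Beside two other classes computed alike, from the most downhill on, each with its median reaction energy and the median of how far the bonds have come at its saddle points: a Curtius rearrangement, 205 steps: -47.6 kcal/mol, 34%; this step's class, 56 steps: -7.7 kcal/mol, 54%; a ring opening of an aziridine to an azomethine ylide, 51 steps: -1.2 kcal/mol, 58%. On a next step of this step's class allow for 2 points to either side of the class's median: eight of ten or more of its steps lie within that. At the more reliable ωB97M-V/def2-TZVP the median reaction energy for the Curtius rearrangement would be about -56 kcal/mol in place of -47.6 kcal/mol. At ωB97M-V/def2-TZVP the median reaction energy for the ring opening of an aziridine to an azomethine ylide would be about +7 kcal/mol in place of -1.2 kcal/mol, so over half of the steps counted for it are uphill, not downhill.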